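`CO[C:5]1=[CH:6][C@@H:11]2[CH:3]=[CH:10][C@@:9]1(C)[O:4][C:2]2=O>>CO[c:5]1[c:9](C)[cH:10][cH:3][cH:11][cH:6]1.O=[C:2]=[O:4]`

`C[C@@:9]12[CH:10]=[CH:3][C@@H:11]([C:2](=O)[O:4]1)[CH:6]=[C:5]2C(F)(F)F>>C[c:9]1[cH:10][cH:3][cH:11][cH:6][c:5]1C(F)(F)F.O=[C:2]=[O:4]`

As drawn, from left to right, either reaction is a retro-Diels-Alder loss of carbon dioxide from the bicyclic adduct of a 2-pyrone and an alkyne.

Both reactants, that of the methoxy member and that of the trifluoromethyl member, share one skeleton: a six-membered carbocycle spanned by a two-atom lactone bridge. The bridge runs from C9 through O4 and the carbonyl carbon C2 to C11, and these two ring atoms are the bridgeheads. C9 carries a methyl group and C11 a hydrogen. Two further links join the bridgeheads: C10 and C3, with a double bond between them, and C5 and C6, also with a double bond between them. In each member two bonds break, C11-C2 and C9-O4, and no new bond forms between the labelled atoms. The bridge leaves as one unit, in which O4-C2 rises to a double bond. The one group that is changed sits on C5: a methoxy group in the methoxy member, a trifluoromethyl group in the trifluoromethyl member. C5 stands next to C9, which loses its bond to O4, and two bonds away from C11, which loses its bond to C2. The six ring carbons remain as a benzene ring, with the methyl group and the changed group on the neighbouring atoms C9 and C5. The second product of each member is carbon dioxide, which holds C2, O4 and the carbonyl oxygen.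

The barriers are given in electronic energy, in the gas phase; the energies at both levels rest on the geometries optimised at B3LYP-D3(BJ)/def2-SVP; for either member a barrier is the height above the reactant at its lowest located minimum; a gap is called only where it is larger than 1.0 kcal/mol.

For the methoxy member the barrier at B3LYP-D3(BJ)/def2-SVP is 13.7 kcal/mol, for the trifluoromethyl member it is 12.5 kcal/mol, a gap of 1.2 kcal/mol with the trifluoromethyl member as the lower.

At B3LYP-D3(BJ)/def2-TZVP the barrier is 11.8 kcal/mol for the methoxy member and 10.8 kcal/mol for the trifluoromethyl member; at 1.0 kcal/mol apart the two are too close to call.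

Set against B3LYP-D3(BJ)/def2-SVP, B3LYP-D3(BJ)/def2-TZVP moves the methoxy member's barrier by -1.9 kcal/mol and the trifluoromethyl member's by -1.7 kcal/mol; the gap between the two, counted as the trifluoromethyl member's barrier less the methoxy member's, changes from -1.2 kcal/mol to -1.0 kcal/mol, by 0.2 kcal/mol.

Among 329 counted pairs that 247 reactions of the class form, 1.6 kcal/mol is the median size of a barrier's move and 0.2 kcal/mol that of a gap's; eight of ten gaps move by 0.3 kcal/mol or less; taken over the 129 pairs whose gap is called at B3LYP-D3(BJ)/def2-SVP: the same order at B3LYP-D3(BJ)/def2-TZVP in 111, the other order in none, too close to call in 18; this pair is one of those counted.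

Where a further pair of the class comes in, the gap at B3LYP-D3(BJ)/def2-TZVP is usually found within 0.3 kcal/mol of the gap at B3LYP-D3(BJ)/def2-SVP; the barriers themselves move at least twice as far: 1.6 kcal/mol in the median against 0.2 kcal/mol; the 0.3 kcal/mol comes from the spread of the gaps' moves and says nothing of the error of either level.

This pair's gap moves by 0.2 kcal/mol, within the allowance of 0.3 kcal/mol; the pair's order, called at B3LYP-D3(BJ)/def2-SVP, comes too close to call at B3LYP-D3(BJ)/def2-TZVP.

How often such an estimate holds was counted on some computed cases of the class; for further cases it may hold less often.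

On the same geometries the more reliable ωB97M-V/def2-TZVP gives barriers of 18.9 kcal/mol for the methoxy member and 17.3 kcal/mol for the trifluoromethyl member.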